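Start with what stands around the reacting atoms in the drawn step: `[CH2:6]=[CH:9]COc1[c:2]c(ccc1[C@H]1N(C(=O)c2ccc(s2)-c2ncccc2)N=C(c2cccnc2)C1)F>>c1nc(-c2ccc(C(N3N=C(C[C@H]3c3ccc(F)[c:2]4[CH2:6][CH:9]COc34)c3cccnc3)=O)s2)ccc1`. C2 is the radical carbon of the aryl ring, with the fluorine-bearing carbon on one side and the oxygen-bearing carbon on the other. That oxygen carries the allyl group, whose inner carbon C9 is double-bonded to the terminal methylene carbon C6. As drawn, the step is a closure of a six-membered ring by an aryl radical at an allyl group. What must change? C6-C2 forms and C6-C9 becomes a single bond. In the product the radical sits on C9.

What should one expect from this? The forecaster reasoned that aryl radicals were very reactive. It argued that gaining a strong sigma bond for a pi bond should make the step strongly exothermic, and that this should mean a low barrier and an early transition state. The neighbouring fluorine and oxygen should make the radical somewhat more electrophilic and should help the attack a little. The forecaster thought the short tether through the ether oxygen should make the approach of C6 harder. It expected the frozen rotations of the allyl chain to add an entropy cost. It reasoned that the forming bond should stay long, and that the ring constraint should limit how far apart the atoms could stay.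

How far apart are C6 and C2 at the transition state? The optimised structure shows C6-C2 at 2.36 Å at the transition state. The guess of 2.32 Å for C6-C2 came out 0.04 Å too short. And the double bond? The computation shows C6-C9 measuring 1.32 Å at the reactant end of the path, a C6-C9 distance of 1.34 Å at the transition state and a C6-C9 distance of 1.48 Å in the path's last minimum. The new bond comes to a C6-C2 distance of 1.51 Å at the path's product end.

Now the energy. Energies are gas-phase free energy (298 K, 1 atm, Grimme's treatment of low modes), counted from the reactant-side minimum. Both geometries and energies come from OrbMol v2 (a neural network potential). How high is the climb? The computed step has a 5.6 kcal/mol barrier. The blind forecast of 8.5 kcal/mol for the barrier turned out 2.9 kcal/mol too high. And where does the step finish? The calculation closes it with a reaction energy of -40.1 kcal/mol from start to end of the path. The barrier is that of one starting conformer. The potential was built to copy ωB97M-V in def2-TZVPD.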